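Look first at the bond that forms and the bond that breaks in this coupling step: `[Pd+:5]([c:3]1n(/c(=N/S(=O)(=O)c2cccc([N+](=O)[O-])c2)sc1C(C)C)C)(<-[P:2](C(C)C)(C(C)C)C(C)C)<-[OH:1][B-:6]1(OCCO1)[c:4]1ccc(cc1)F>>[Pd:5](<-[OH:1][B:6]1OCCO1)(<-[P:2](C(C)C)(C(C)C)C(C)C)([c:4]1ccc(cc1)F)[c:3]1c(s/c(n1C)=N\S(=O)(c1cc(ccc1)[N+](=O)[O-])=O)C(C)C` C4 leaves B6 for Pd5. What happens here is a transmetalation from a bound boronate. At the start C4 is bound to B6 and already reaches the fourth site on Pd5. Pd5 carries triisopropylphosphine through P2. Pd5 also holds C3 of the ring with sulfur and nitrogen, and that carbon sits between a ring nitrogen with a methyl group and a ring carbon with an isopropyl group. O1, a hydroxyl oxygen, sits on both Pd5 and B6, and B6 also holds the ring oxygens of its ethylene glycol ester. In the drawn end form, the neutral boron ester stays on Pd5 through O1, with the fluorophenyl ring and the heteroaryl ring both on the metal. OrbMol v2 (a neural network potential) supplied both energies and geometries.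

Seeing only the drawing, the forecaster read palladium as a cationic, T-shaped centre, with O1 opposite C3 and C4 leaning into the open site opposite P2. The ring of Pd5, O1, B6 and C4 looked pre-assembled, with no ligand needing to leave, and the forecaster took the step as an electrophilic attack by palladium on the ipso carbon, with a low barrier. The electron-rich tetrahedral boron, its bond to C4 already polarised towards carbon, seemed ready to transfer the aryl group, and the para fluorine seemed to matter little. The forecaster placed the cost in the strain of that ring and in turning a loose contact into a full sigma bond. At the transition state the forecaster pictured the fluorophenyl ring tilted, with C4 bridging Pd5 and B6, the bond to palladium almost made and the bond to boron partly stretched. As B6 flattened into a neutral dioxaborolane supported by its oxygen donors, O1 was expected to stay weakly on palladium. A strong metal-aryl bond and the loss of charge separation argued for a downhill step, while the two carbon ligands side by side and the weakening oxygen donor held the forecaster to a moderate drop.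

Here is what the calculation found. Pd5-C4 moves from 2.36 Å in the first minimum to 2.16 Å at the saddle and to 2.05 Å in the second minimum. The forecast of 2.20 Å for the forming bond at the saddle point lay 0.04 Å too long. C4-B6 is 1.64 Å in the first minimum and 2.00 Å at the saddle. On the breaking bond at the saddle point the forecaster said 1.90 Å, which is 0.10 Å too short. At the transition state C4 stands opposite P2, and O1 opposite C3. In the first minimum B6-O1 is 1.56 Å, at the transition state 1.46 Å, in the second minimum 1.39 Å. In the first minimum Pd5-O1 is 2.12 Å, at the saddle point 2.16 Å. Pd5-C3 keeps the value 1.98 Å from start to end. The angle C4-Pd5-O1 runs from 68° in the first minimum to 79° at the saddle and to 86° in the second minimum. The angle P2-Pd5-C4 passes from 175° in the transition structure to 175° in the second minimum. The potential approximates ωB97M-V/def2-TZVPD.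

Now the energies. The scale is gas-phase electronic energy, from the starting form. This step has a barrier of 9.0 kcal/mol. The barrier rests on one starting conformer. On the barrier the forecaster offered 10.0 kcal/mol, which is 1.0 kcal/mol too high. The step ends 1.5 kcal/mol below its start. The end form faces a return barrier of 10.5 kcal/mol. The guess for end minus start, -12.0 kcal/mol, came out 10.5 kcal/mol too low. This is one step of the cycle, from a complex taken as already formed.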